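What can be read off `O=[C:5]1[CH2:6][CH:9]=[CH:7][C@H:3](C(F)(F)F)[O:2]1` before any energy is known? The ring has six members. C3 carries the trifluoromethyl group and is bonded to the ring oxygen O2. O2 is bonded to the carbonyl carbon C5, and C5 to the methylene carbon C6. C9 and C7 share the ring's double bond and link C6 to C3.

Which bonds have to change to reach `O=[C:5]=[O:2]` and `[CH2:6]=[CH:9]/[CH:7]=[CH:3]/C(F)(F)F`? C6-C5 breaks and C3-O2 breaks. C6-C9 rises to a double bond, and C7-C3 rises to a double bond. C9-C7 drops to a single bond. O2-C5 rises to a double bond, so C5 and O2 leave as carbon dioxide and the four carbons remain as a diene that bears the trifluoromethyl group at one end.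

How high would one place the climb from the drawings alone? The forecaster pictured a cyclic six-electron transition state with both ring bonds stretching at once. It reasoned that the puckered ring could reach the needed shape without extra cost. The forecaster thought that the trifluoromethyl group would disfavour positive character growing on C3 as the bond to oxygen lengthens, so that the barrier should lie slightly above what it judged typical of thermal cycloreversions of this family. On the energy of the reaction, the forecaster argued that carbon dioxide and a conjugated diene should pull the step clearly downhill, though it expected a limited gain since two sigma bonds are traded for two pi bonds.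

A barrier needs its conventions named before it means anything: energies are given in electronic energy at ωB97M-V/def2-TZVP//B3LYP-D3(BJ)/def2-SVP in the gas phase, unless something else is named, and a barrier is counted from the reactant at its lowest located minimum. With that fixed, the saddle point stands at a barrier of 49.7 kcal/mol in electronic energy above the reactant at its lowest located minimum at ωB97M-V/def2-TZVP//B3LYP-D3(BJ)/def2-SVP in the gas phase. The blind forecast of 36.0 kcal/mol for the barrier in electronic energy above the reactant at its lowest located minimum at ωB97M-V/def2-TZVP//B3LYP-D3(BJ)/def2-SVP in the gas phase came out 13.7 kcal/mol too low.

What about the balance of the two sides? The computed structures yield a reaction energy of 0.6 kcal/mol in electronic energy between the separate, relaxed molecules of the two sides at ωB97M-V/def2-TZVP//B3LYP-D3(BJ)/def2-SVP in the gas phase. On that balance, the blind forecast of -14.0 kcal/mol for the reaction energy in electronic energy between the separate, relaxed molecules of the two sides at ωB97M-V/def2-TZVP//B3LYP-D3(BJ)/def2-SVP in the gas phase came out 14.6 kcal/mol too low.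

Does the starting point of the count matter? Counting from the end of the path leaves a barrier of 49.7 kcal/mol in electronic energy above the minimum at the reactant end of the path at ωB97M-V/def2-TZVP//B3LYP-D3(BJ)/def2-SVP in the gas phase.

What does the choice of level do to the number? Keeping the structures of the saddle point and of the minima on both sides as B3LYP-D3(BJ)/def2-SVP gave them, the barrier in electronic energy above the reactant at its lowest located minimum in the gas phase is 43.6 kcal/mol at B3LYP-D3(BJ)/def2-SVP, 51.2 kcal/mol at M06-2X/def2-TZVP, 48.2 kcal/mol at ωB97X-D/def2-TZVP and 49.7 kcal/mol at ωB97M-V/def2-TZVP. Against the geometry's own level, in electronic energy in the gas phase, the change from B3LYP-D3(BJ)/def2-SVP to M06-2X/def2-TZVP//B3LYP-D3(BJ)/def2-SVP raises the barrier, counted from the reactant at its lowest located minimum, by 7.6 kcal/mol. Likewise, in electronic energy in the gas phase, the change from B3LYP-D3(BJ)/def2-SVP to ωB97X-D/def2-TZVP//B3LYP-D3(BJ)/def2-SVP raises the barrier, counted from the reactant at its lowest located minimum, by 4.6 kcal/mol.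

And a surrounding medium? For acetonitrile, going from the gas phase to a conductor-like polarizable continuum model of acetonitrile at B3LYP-D3(BJ)/def2-SVP, in electronic energy, lowers the barrier, counted from the reactant at its lowest located minimum, by 2.3 kcal/mol, and going from the gas phase to the SMD (solvation model based on density) continuum model of acetonitrile at B3LYP-D3(BJ)/def2-SVP, in electronic energy, lowers the barrier, counted from the reactant at its lowest located minimum, by 1.9 kcal/mol. For toluene, going from the gas phase to a conductor-like polarizable continuum model of toluene at B3LYP-D3(BJ)/def2-SVP, in electronic energy, lowers the barrier, counted from the reactant at its lowest located minimum, by 1.2 kcal/mol, whereas going from the gas phase to the SMD (solvation model based on density) continuum model of toluene at B3LYP-D3(BJ)/def2-SVP, in electronic energy, moves the barrier, counted from the reactant at its lowest located minimum, by 0.6 kcal/mol, which counts as about the same.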